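Which bonds change in the step `c1c(cc(cc1C)Nc1c2c(=O)[nH][cH:4][n:7]c2c(N)cc1)C.C=C[CH2:3][Br:6]>>c1([nH][cH:4][n+:7](c2c1c(Nc1cc(cc(C)c1)C)ccc2N)[CH2:3]C=C)=O.[Br-:6]`, what does its transition state look like, and what does the step cost in energy?

N7-C3 has to form and C3-Br6 has to break. The drawing shows an SN2 attack on an alkyl halide by a pyridine-type nitrogen.

In the substrate, N7 is a ring nitrogen that bears no hydrogen. It sits in the six-membered ring that also holds the carbonyl group and the N-H group. Its two ring neighbours are C4, which carries one hydrogen, and a fusion carbon shared with the benzene ring. The next carbon of the benzene ring bears the amino group. The arylamino group stands on the same benzene ring, beside the other fusion carbon, the one bonded to the carbonyl carbon. In the allyl bromide, C3 is a methylene carbon that carries Br6 and the vinyl group. In the product, N7 carries C3 as well as its two ring neighbours and has a formal positive charge, and bromide stands apart as the anion.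

How long are the two reacting bonds at the saddle point, and how straight is the line through C3? The calculation gives C3-Br6 measuring 1.96 Å at the path's reactant end on the left of the arrow and an N7-C3 distance of 1.49 Å at the product end on the right. The saddle point has an N7-C3 length of 1.84 Å and C3-Br6 at 2.69 Å at the transition state, with an angle N7-C3-Br6 of 168° in the transition structure.

How far has each bond changed there? For this question, GFN2-xTB provided both the charges and the Wiberg bond orders. The optimised structure has an N7-C3 bond order of 0.48 at the saddle and a C3-Br6 bond order of 0.33. The ring bond beside the reacting nitrogen comes out with an N7-C4 bond order of 1.53.

Which partner gives electrons? Here the substrate has given up charge at the saddle point, and the allyl bromide has taken up charge at the saddle point.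

What remains is the cost of the step. Both geometries and energies were obtained with a neural network potential, OrbMol v2. Throughout, numbers mean gas-phase free energy (298 K, 1 atm, low modes after Grimme), counted from the two partners' complex, where nothing else is named. For this step the calculation gives a barrier of 43.0 kcal/mol. The path was followed from a single starting conformer. The potential imitates ωB97M-V with def2-TZVPD.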